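Student: What happens, bond by bond, when these two molecules join into one ring?

Tutor: Let us begin with the drawing and take it slowly. The reaction as drawn is `C[N-:2][N+:1]#[C:7]C(F)(F)F.Fc1cc(F)cc([C:5]#[N:4])c1>>C[n:2]1[n:1][c:7](C(F)(F)F)[n:4][c:5]1-c1cc(F)cc(F)c1`. In the first molecule, `C[N-:2][N+:1]#[C:7]C(F)(F)F`, three atoms form a chain: N2, N1 and C7. A methyl group sits on N2, which carries the formal negative charge. N1 carries the formal positive charge and is triply bonded to C7, and C7 bears the trifluoromethyl group. In the second molecule, `Fc1cc(F)cc([C:5]#[N:4])c1`, C5 and N4 make up the cyano group, triply bonded to each other. C5 is attached to a benzene ring with two fluorine atoms on it, and N4 is the open end of the group.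

The step drawn here, read from left to right, is a 1,3-dipolar cycloaddition of a nitrile imine to a nitrile.

The two ends of the chain, N2 and C7, are the atoms that take up C5 and N4. Two bonds form: C7-N4 and N2-C5. The product is `C[n:2]1[n:1][c:7](C(F)(F)F)[n:4][c:5]1-c1cc(F)cc(F)c1`. It holds a ring of five atoms. Going round that ring, you meet N2, N1, C7, N4 and C5, with the methyl group still on N2, the trifluoromethyl group on C7 and the fluorinated benzene ring on C5.

Now we turn to the calculation, and two conventions come along with it. Barriers are counted from the complex of the two partners; unless something else is named they are given in electronic energy, in the gas phase, at B3LYP-D3(BJ)/def2-SVP. The bond orders are of Wiberg's kind, in the IAO basis. The path runs in one stage.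

Two things are left for us to settle, and we take them one at a time. Where on the path does the transition state lie? The transition state lies at 24% of the stretch of the path in which the bonds change. How far have the bond changes come there? Judged by how far the bond changes have come at the transition state, 17% on average (under 40% early, over 60% late), the transition state is early; the per cent of the stretch says where it lies on the way, which is another measure. The climb to it comes out as a barrier of 10.9 kcal/mol in electronic energy above the complex of the two partners at B3LYP-D3(BJ)/def2-SVP in the gas phase. Beside it stands a barrier of 12.9 kcal/mol in electronic energy above the complex of the two partners at ωB97M-V/def2-TZVP//B3LYP-D3(BJ)/def2-SVP in the gas phase.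

The atoms to look at now are C7 and N4, then N2 and C5. At 25% of the stretch of the path in which the bonds change the electronic energy at B3LYP-D3(BJ)/def2-SVP in the gas phase is 10.9 kcal/mol above the complex of the two partners, with C7-N4 at 2.04 Å (bond order 0.31), N2-C5 at 2.45 Å (0.15).

That leaves the second thing. Do C7-N4 and N2-C5 change together, or one after the other? Along the path N2-C5 lags behind C7-N4. C7-N4 is half changed at 42% of the stretch of the path in which the bonds change, and N2-C5 is half changed at 68% of that stretch.

Now read C7-N4 and N2-C5 once more. At 99% of the stretch of the path in which the bonds change the electronic energy at B3LYP-D3(BJ)/def2-SVP in the gas phase is 57.3 kcal/mol below the complex of the two partners, with C7-N4 at 1.37 Å (bond order 1.29), N2-C5 at 1.48 Å (1.16). The point at 99% of that stretch is not the path's end: its energy stands 23.4 kcal/mol above the minimum at the product end of the path. The step has a reaction energy in electronic energy between the minima at the two ends of the path at B3LYP-D3(BJ)/def2-SVP in the gas phase that comes to -80.7 kcal/mol.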